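The question is how the step `C[N@@+:9](CC#N)([CH2:5][C:7]#[CH:2])[O-:8]>>C[N:9](CC#N)[O:8][CH:2]=[C:7]=[CH2:5]` runs, how high its barrier stands and what its transition state looks like.

On seeing these structures the forecaster thought that the driving force should be large. A nitrogen with a formal positive charge beside a negative oxygen would give way to a neutral oxygen-nitrogen single bond.

The drawing names the atoms involved. N9 carries a methyl group, a cyanomethyl group, the methylene carbon C5 and the oxygen O8. N9 has the formal positive charge and O8 the formal negative charge. C5 is joined to C7, and C7 is joined by a triple bond to the terminal carbon C2. In the product O8 is bonded to C2 and still to N9, and C2, C7 and C5 form a chain of two cumulated double bonds. So C2-O8 forms and C5-N9 breaks. C7-C5 rises to a double bond, and C2-C7 drops from a triple to a double bond. The methyl and cyanomethyl groups stay on N9, which ends neutral. The step drawn here, read from left to right, is a [2,3] shift of propargylamine N-oxides to O-allenyl hydroxylamines.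

The forecaster concluded that so large a driving force should place the transition state on the reactant side, with both partial bonds still long. It pictured an early transition state. For the barrier, the forecaster reasoned that O8 should be a good internal nucleophile. The positive charge on N9 should weaken the C5-N9 bond. The forecaster reasoned that the adjacent alkyne would stabilize developing cationic or radical-like character at C5 and C7, but was mistaken about C7: in a propargyl unit such character is shared by the end carbons, C5 and C2. The cyano group should pull electron density from the oxide oxygen and raise the barrier a little. The methyl group should be neutral in effect. Attack on a linear alkyne carbon should cost some distortion energy. The forecaster judged that the barrier should lie somewhat above that of an allylic analogue. For the geometry, the forecaster expected a long C2-O8 bond and a stretched C5-N9 bond.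

Now the calculation. Energies are given in electronic energy with zero-point energy at ωB97M-V/def2-TZVP//B3LYP-D3(BJ)/def2-SVP in the gas phase, unless something else is named, and a barrier is counted from the reactant at its lowest located minimum. For the whole step the calculation has a reaction energy of -18.8 kcal/mol in electronic energy with zero-point energy between the separate, relaxed molecules of the two sides at ωB97M-V/def2-TZVP//B3LYP-D3(BJ)/def2-SVP in the gas phase.

The surroundings come next, ahead of the height itself. Going from the gas phase to the SMD (solvation model based on density) continuum model of acetonitrile at B3LYP-D3(BJ)/def2-SVP, in electronic energy, raises the barrier, counted from the reactant at its lowest located minimum, by 2.4 kcal/mol. Going from the gas phase to the SMD (solvation model based on density) continuum model of toluene at B3LYP-D3(BJ)/def2-SVP, in electronic energy, raises the barrier, counted from the reactant at its lowest located minimum, by 1.2 kcal/mol.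

What, then, is the height of the climb? On the geometries optimised at B3LYP-D3(BJ)/def2-SVP, the saddle point's and those of the minima on both sides, the barrier in electronic energy with zero-point energy above the reactant at its lowest located minimum in the gas phase comes to 12.2 kcal/mol at B3LYP-D3(BJ)/def2-SVP, 23.2 kcal/mol at M06-2X/def2-TZVP, 16.8 kcal/mol at PBE0-D3(BJ)/def2-TZVP, 17.7 kcal/mol at ωB97X-D/def2-SVP and 20.9 kcal/mol at ωB97M-V/def2-TZVP. The blind forecast of 22.0 kcal/mol for the barrier in electronic energy with zero-point energy above the reactant at its lowest located minimum at ωB97M-V/def2-TZVP//B3LYP-D3(BJ)/def2-SVP in the gas phase lies 1.1 kcal/mol over the calculated value and counts as a hit.

The geometry of the saddle point is the next question, beginning with the bond that breaks. That bond comes with C5-N9 at 1.54 Å at the reactant end of the path. The saddle point has C5-N9 at 2.05 Å at the transition state. The forecast of 2.05 Å for C5-N9 is exactly the calculated value and counts as a hit.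

The forming bond is headed for C2-O8 at 1.37 Å at the product end of the path. The saddle point has C2-O8 at 2.26 Å at the transition state. The forecast of 2.00 Å for C2-O8 is 0.26 Å shorter than the calculated value.

Electrons are the remaining matter. By bond order is meant the Wiberg bond order in the IAO basis, by charge the IAO charge, at B3LYP-D3(BJ)/def2-SVP. How is the charge spread over the reacting atoms at the two points? For the oxygen the calculation pairs O8 with a charge of -0.68 e at the reactant end of the path with O8 with a charge of -0.48 e at the transition state. The nitrogen shows N9 with a charge of 0.30 e at the reactant end of the path beside N9 with a charge of 0.20 e at the transition state. At the methylene end stand C5 with a charge of -0.17 e at the reactant end of the path and C5 with a charge of -0.25 e at the transition state. At the alkyne end stand C2 with a charge of -0.19 e at the reactant end of the path and C2 with a charge of -0.13 e at the transition state.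

How much bond order does each changing bond have at the saddle point? The two bonds drawn as forming and breaking have C2-O8 with a bond order of 0.23 and C5-N9 with a bond order of 0.43. The carbon chain between them has C7-C5 with a bond order of 1.35 and C2-C7 with a bond order of 2.55.

How far have the two drawn bonds come? C2-O8 stands at 22% of its change in bond order, and C5-N9 stands at 51% of its change in bond order. On average the two forming and breaking bonds stand at 36% of their change in bond order. At the transition state, C5-N9 is further along than C2-O8. Along the path the bonds change in one stage.

There remains the place of the saddle point on the path. The blind forecast that the transition state would be early holds: the saddle point is early.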